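I start with the two molecules as drawn. The diene is `CS[c:6]1[cH:3][cH:5][cH:9]o1`, a five-membered ring with one oxygen. C6 carries a methylthio group. C9, on the other side of the oxygen, carries only hydrogen. The partner is `C/[CH:2]=[CH:4]/C#N`. Its C2 bears a methyl group and its C4 bears the cyano group.

Now the bonds. C6-C2 forms and C9-C4 forms. C6-C3 drops to a single bond, and C5-C9 drops to a single bond. C3-C5 rises to a double bond. C2-C4 drops to a single bond. The product is `CS[C@@]12C=C[C@@H](O1)[C@H](C#N)[C@H]2C`, with the oxygen as a bridge. At the saddle point the reacting atoms form a ring of six atoms, and the approach is endo.

What would one say from the structures alone? The forecaster reasoned that the sulfur group on C6 should feed electrons into the diene. It thought the cyano group would pull electrons out of the alkene, so that the pairing should help the barrier. The forecaster argued that the methyl group on C2 would get in the way at the already substituted C6. It reasoned that the ring would have to give up its cyclic stabilisation, so that the barrier should go up and the energy released should stay moderate.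

I need a convention before any energy: what follows is electronic energy at ωB97M-V/def2-TZVP on geometries from B3LYP-D3(BJ)/def2-SVP in the gas phase wherever nothing else is named, with each barrier counted from the separated molecules. For the climb I get a 21.4 kcal/mol barrier in electronic energy above the separated molecules at ωB97M-V/def2-TZVP//B3LYP-D3(BJ)/def2-SVP in the gas phase. The blind forecast of 19.0 kcal/mol for the barrier in electronic energy above the separated molecules at ωB97M-V/def2-TZVP//B3LYP-D3(BJ)/def2-SVP in the gas phase lies 2.4 kcal/mol under the calculated value. On the product side, the blind forecast of -16.0 kcal/mol for the reaction energy in electronic energy between the separate, relaxed molecules of the two sides at ωB97M-V/def2-TZVP//B3LYP-D3(BJ)/def2-SVP in the gas phase lies 2.4 kcal/mol under the calculated value.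

Next, the kind of energy. Zero-point energy is the vibrational energy that a molecule keeps even in its lowest state. With it the same saddle point has a 22.8 kcal/mol barrier in electronic energy with zero-point energy above the separated molecules at ωB97M-V/def2-TZVP//B3LYP-D3(BJ)/def2-SVP in the gas phase. Then comes a 21.9 kcal/mol barrier in enthalpy above the separated molecules at ωB97M-V/def2-TZVP//B3LYP-D3(BJ)/def2-SVP in the gas phase. The step to free energy: going from electronic energy to free energy (harmonic, 1 atm) at B3LYP-D3(BJ)/def2-SVP in the gas phase raises the barrier, counted from the separated molecules, by 15.0 kcal/mol. I write down a 36.5 kcal/mol barrier in free energy (harmonic, 1 atm) above the separated molecules at ωB97M-V/def2-TZVP//B3LYP-D3(BJ)/def2-SVP in the gas phase. Treating the low modes differently leaves me with a 36.7 kcal/mol barrier in free energy (low modes after Grimme, 1 atm) above the separated molecules at ωB97M-V/def2-TZVP//B3LYP-D3(BJ)/def2-SVP in the gas phase. Changing the standard state, I have a 34.6 kcal/mol barrier in free energy (harmonic, 1 M) above the separated molecules at ωB97M-V/def2-TZVP//B3LYP-D3(BJ)/def2-SVP in the gas phase.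

Now I keep the geometries and change the level: the barrier in electronic energy above the separated molecules in the gas phase, always with the saddle point and the minima on both sides as optimised at B3LYP-D3(BJ)/def2-SVP, comes to 18.4 kcal/mol at B3LYP-D3(BJ)/def2-SVP, 19.0 kcal/mol at M06-2X/6-311+G(d,p), 22.0 kcal/mol at M06-2X/def2-TZVP, 14.8 kcal/mol at PBE0-D3(BJ)/def2-SVP and 21.4 kcal/mol at ωB97M-V/def2-TZVP. Against the geometry's own level, going from B3LYP-D3(BJ)/def2-SVP to M06-2X/def2-TZVP//B3LYP-D3(BJ)/def2-SVP, in electronic energy in the gas phase, raises the barrier, counted from the separated molecules, by 3.5 kcal/mol. For the other functional in the small basis, going from B3LYP-D3(BJ)/def2-SVP to PBE0-D3(BJ)/def2-SVP//B3LYP-D3(BJ)/def2-SVP, in electronic energy in the gas phase, lowers the barrier, counted from the separated molecules, by 3.7 kcal/mol.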